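The difluoromethyl member is `FC(F)[C:9]1=[CH:5][C:2](=[O:8])[C:4](=[O:3])[O:6]1>>FC(F)[C:9]([CH:5]=[C:2]=[O:8])=[O:6].[C-:4]#[O+:3]`, and the bromo member is `Br[C:9]1=[CH:5][C:2](=[O:8])[C:4](=[O:3])[O:6]1>>Br[C:9]([CH:5]=[C:2]=[O:8])=[O:6].[C-:4]#[O+:3]`. The two reactions shown share their class: either one, taken from left to right as drawn, is a loss of carbon monoxide from a furan-2,3-dione to an alpha-oxoketene.

The two drawings differ at one position: the difluoromethyl member carries a difluoromethyl group on C9, and the bromo member carries a bromo group there. On the left-hand side of each reaction stands a single molecule with a five-membered ring of four carbon atoms and one oxygen atom. The ring runs from C9 through C5, C2 and C4 to O6, and O6 closes it back onto C9; O8 sits on C2 and O3 on C4 as carbonyl oxygens. On the right-hand side stand two molecules. One is an open-chain alpha-oxoketene, in which O6 is a carbonyl oxygen on C9 and C5 links C9 to the ketene carbon C2. The other is carbon monoxide, made up of C4 and O3. In both members, O6-C4 and C4-C2 break. O6-C9 and C2-C5 rise to double bonds, C4-O3 rises to a triple bond, and C5-C9 drops to a single bond. The changed group stands on C9 on both sides of each reaction, directly on an atom whose bonds change. O6 and C5 are the atoms next to C9, and C2 and C4 lie further off.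

What is compared throughout is the electronic reaction energy in the gas phase; a difference of 1.0 kcal/mol or less is too close to call; above that, the lower reaction energy is the more negative or less positive one; for both members the reaction energy is taken between the separate, relaxed molecules of the two sides, right-hand side less left-hand side; the structures of reactants and products were optimised once, at B3LYP-D3(BJ)/def2-SVP, and both levels use them.

At B3LYP-D3(BJ)/def2-SVP the reaction energy of the difluoromethyl member is 16.5 kcal/mol and that of the bromo member 6.6 kcal/mol; the bromo member's reaction energy is the lower of the two, by 9.9 kcal/mol.

The difluoromethyl member has a reaction energy of 9.4 kcal/mol at B3LYP-D3(BJ)/def2-TZVP, the bromo member one of 0.0 kcal/mol; the bromo member's reaction energy is the lower of the two, by 9.4 kcal/mol.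

The difference, the bromo member's reaction energy less the difluoromethyl member's, is itself a reaction energy: that of a formal exchange, the bromo member's reaction run forwards and the difluoromethyl member's run backwards.

Between B3LYP-D3(BJ)/def2-SVP and B3LYP-D3(BJ)/def2-TZVP the shifts in reaction energy are -7.1 kcal/mol for the difluoromethyl member, -6.6 kcal/mol for the bromo member; the difference was -9.9 kcal/mol and becomes -9.4 kcal/mol: a change of 0.5 kcal/mol.

Within the class (391 counted pairs from 284 reactions), one reaction energy shifts by 6.5 kcal/mol and a pair's difference by 0.3 kcal/mol (median sizes); in eight pairs out of ten the difference changes by 0.7 kcal/mol at most; a lower member can be named at B3LYP-D3(BJ)/def2-SVP in 231 pairs: at B3LYP-D3(BJ)/def2-TZVP the same member is lower in 220, the other in none, and the call is too close in 11; this pair is one of the pairs counted for the class.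

On a further pair from this class, carry the difference at B3LYP-D3(BJ)/def2-SVP over unchanged; eight times out of ten the difference at B3LYP-D3(BJ)/def2-TZVP lies within 0.7 kcal/mol of that; the lower member stays the lower in 220 of 231 pairs that can be ranked; single reaction energies are shifted at least twice as much, 6.5 kcal/mol against 0.3 kcal/mol in the median; agreement between the two settings is counted; the accuracy of either level is a separate matter.

Carried over unchanged, this pair's difference would be off by 0.5 kcal/mol, within the 0.7 kcal/mol allowed; the bromo member stays the lower member, at B3LYP-D3(BJ)/def2-SVP and at B3LYP-D3(BJ)/def2-TZVP.

How often such an estimate holds was counted on some computed cases of the class; for further cases it may hold less often.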